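The methyl member: `C/[C:4]([CH:1]=[CH2:6])=[CH:3]/[CH:10]=[CH:2]\[CH3:11]>>C[C:4](=[CH:1]/[CH3:6])/[CH:3]=[CH:10]\[CH:2]=[CH2:11]`. The ethyl member: `CC/[C:4]([CH:1]=[CH2:6])=[CH:3]/[CH:10]=[CH:2]\[CH3:11]>>CC[C:4](=[CH:1]/[CH3:6])/[CH:3]=[CH:10]\[CH:2]=[CH2:11]`.

Each of the two reactions drawn here, read from left to right, is a [1,7]-sigmatropic hydrogen shift.

Same in both: an open chain of seven carbons, C6, C1, C4, C3, C10, C2, C11, with three conjugated double bonds, C1-C6, C3-C4 and C2-C10. C6 is a methylene end. C11 is the other end, carrying three hydrogens, H11 among them. H11-C11 breaks and H11-C6 forms. Along the chain the double bonds shift by one place: C1-C6, C3-C4 and C2-C10 each drop to a single bond, and C4-C1, C10-C3 and C11-C2 each rise to a double bond. The one change: the methyl member has a methyl group on C4, the ethyl member an ethyl group there. C4 is neither of the two ends and is next to neither: C1 stands between it and C6, and three carbons, C3, C10 and C2, stand between it and C11. Each product is again a triene, with C11 now the methylene end, C6 carrying three hydrogens, and the group still on C4.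

No structure is optimised anew for either level: the geometries are those of B3LYP-D3(BJ)/def2-SVP; the zero of both barriers is the reactant at its lowest located minimum; two barriers that lie 1.0 kcal/mol or less apart count as too close to call; every barrier below is an electronic energy in the gas phase.

The methyl member's barrier stands at 24.3 kcal/mol and the ethyl member's at 22.9 kcal/mol at B3LYP-D3(BJ)/def2-SVP; the gap is 1.4 kcal/mol, and the lower barrier is the ethyl member's.

At ωB97M-V/def2-TZVP, the methyl member has a barrier of 30.2 kcal/mol and the ethyl member one of 28.8 kcal/mol; the gap is 1.4 kcal/mol, and the lower barrier is the ethyl member's.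

From B3LYP-D3(BJ)/def2-SVP to ωB97M-V/def2-TZVP the methyl member's barrier moves by +5.9 kcal/mol and the ethyl member's by +5.9 kcal/mol: taken as the ethyl member's barrier less the methyl member's, the gap is -1.4 kcal/mol before the change and after, the same to the tenth.

For the 164 pairs counted in this class, which 66 reactions make up, the sizes of the moves have these medians: 6.2 kcal/mol for a barrier, 0.5 kcal/mol for a gap; for eight of ten gaps the move is 0.8 kcal/mol or less; the order that is called at B3LYP-D3(BJ)/def2-SVP, in 102 pairs, stands at ωB97M-V/def2-TZVP in 79, is turned round in none and is too close to call in 23; the count takes in this pair too.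

With a further pair of the class in view, the gap at B3LYP-D3(BJ)/def2-SVP carries over to ωB97M-V/def2-TZVP as it is, within 0.8 kcal/mol in eight cases of ten; the barriers themselves move at least twice as far: 6.2 kcal/mol in the median against 0.5 kcal/mol; these numbers leave aside how near either level comes to the truth.

For this pair the gap's move is 0.0 kcal/mol: within the 0.8 kcal/mol that covers eight cases of ten; and the order stands: the lower barrier is the ethyl member's at B3LYP-D3(BJ)/def2-SVP and at ωB97M-V/def2-TZVP.

How often such an estimate holds was counted on some computed cases of the class; for further cases it may hold less often.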